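The forecaster saw the structures, the bonds that change, the level and the medium. It saw no number of the calculation. I start from the same place, the reaction as drawn: `O[C@@H](C[C:8]#[N:3])C[CH3:7]>>O[C@H]1C/[C:8](=[N:3]/[H])[CH2:7]C1`.

I read the chain end to end. C7 is the methyl carbon at one end. C8 is the cyano carbon at the other, and N3 is its nitrogen. A methylene, the carbon with the hydroxyl group, and a second methylene lie between C7 and C8 on the way along the chain. The drawn product holds a five-membered carbon ring. Two bonds form, C7-C8 and N3-H7. One breaks, C7-H7. C8-N3 is drawn triple on the left and double on the right. So H7 leaves C7 and ends on N3, and C7 ends on C8. The reacting atoms form a ring of four atoms: C7, H7, N3 and C8.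

Now the reasoning from the structures alone. The forecaster reasoned that this four-centre shuffle would be electronically unfavourable. It thought the orbital phases would refuse to cooperate. A step of this kind should need more than a six-centre hydrogen shift would. The forecaster judged that the hydroxyl group would give no help. The forecaster argued that cleaving C7-H7 on an unactivated primary carbon would be the main cost. It expected the five-membered ring to let the tether reach C8 with ease. The forecaster expected the trade of C7-H7 and one pi bond of C8-N3 for C7-C8 and N3-H7 to come out close to thermoneutral. From that balance it inferred a transition state near the middle of the path. The forecaster concluded with one figure for the barrier and one length each for C7-C8 and C7-H7.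

Now the calculation, and the height comes first. Barriers are counted from the minimum at the reactant end of the path; unless something else is named they are given in electronic energy, in the gas phase, at ωB97M-V/def2-TZVP//B3LYP-D3(BJ)/def2-SVP. For this step the climb comes out as a 95.7 kcal/mol barrier in electronic energy above the minimum at the reactant end of the path at ωB97M-V/def2-TZVP//B3LYP-D3(BJ)/def2-SVP in the gas phase. The blind forecast of 70.0 kcal/mol for the barrier in electronic energy above the minimum at the reactant end of the path at ωB97M-V/def2-TZVP//B3LYP-D3(BJ)/def2-SVP in the gas phase came out 25.7 kcal/mol too low. Next comes a reaction energy of -0.3 kcal/mol in electronic energy between the minima at the two ends of the path at ωB97M-V/def2-TZVP//B3LYP-D3(BJ)/def2-SVP in the gas phase.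

I move to the geometry of the saddle point and take the new carbon-carbon contact. The optimised structure has C7-C8 measuring 2.10 Å at the transition state. The forecast of 2.10 Å for C7-C8 came out exactly right, which counts as a hit. The finished ring has C7-C8 measuring 1.53 Å at the product end of the path.

Then the bond that is lost. It begins with C7-H7 measuring 1.10 Å at the reactant end of the path. The saddle point has C7-H7 measuring 1.62 Å at the transition state. The forecast of 1.40 Å for C7-H7 came out 0.22 Å too short.

The hydrogen's new partner is N3. I note N3-H7 measuring 1.34 Å, and then N3-H7 measuring 1.03 Å at the product end of the path.

Lengths are settled, so I turn to bond orders and charges. By bond order is meant the Wiberg bond order in the IAO basis, by charge the IAO charge, at B3LYP-D3(BJ)/def2-SVP. At the saddle point I find C7-C8 with a bond order of 0.34 at the transition state, N3-H7 with a bond order of 0.27 and C7-H7 with a bond order of 0.16. The cyano link stands as C8-N3 with a bond order of 2.17.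

The migrating hydrogen comes next. I set a charge of 0.14 e on H7 at the reactant end of the path beside a charge of 0.37 e on H7 at the transition state. For the nitrogen the pair is a charge of -0.24 e on N3 at the reactant end of the path and a charge of -0.40 e on N3 at the transition state.

How far has each bond come? C7-H7 stands at 83% of its change in bond order. For the two forming bonds, C7-C8 stands at 35% of its change in bond order, and N3-H7 stands at 30% of its change in bond order. At the transition state, C7-H7 is further along than C7-C8, and C7-H7 is further along than N3-H7 at the transition state. On average the three forming and breaking bonds stand at 49% of their change in bond order at the transition state. The computed structure carries a synchronicity of 0.66 at the transition state. Along the whole route, the path has a single stage. As to where the saddle point sits on that route, the blind forecast that the transition state would be central holds: the saddle point is central.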